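`CC[C:5]#[N+:3][N-:9]C.c1cncc([C:6]#[CH:7])c1`

Two bonds have to be made, C5-C7 and N9-C6, in `CC[C:5]#[N+:3][N-:9]C.c1cncc([C:6]#[CH:7])c1>>CC[c:5]1[n:3][n:9](C)[c:6](-c2cccnc2)[cH:7]1`. Both run between the two molecules on the left of the arrow, and the product carries a new five-membered ring.

In `CC[C:5]#[N+:3][N-:9]C`, C5 bears an ethyl group and is drawn with a triple bond to N3. N3 carries the positive charge. N3-N9 is drawn as a single bond, and N9 carries the negative charge and a methyl group. In `[CH:7]#[C:6]c1cccnc1`, a pyridine ring bears C6, and C7-C6 is drawn as a triple bond, with a hydrogen on C7. Around the new ring of the drawn product run C5, N3, N9, C6 and C7, with the ethyl group on C5, the methyl group on N9 and the pyridine ring on C6. C7 keeps its hydrogen.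

The step drawn here, read from left to right, is a 1,3-dipolar cycloaddition of a nitrile imine to an alkyne.

Reading the path takes two conventions. The setting, unless another is named: electronic energy, B3LYP-D3(BJ)/def2-SVP, the gas phase, with a barrier measured from the complex of the two partners. By bond order is meant the Wiberg bond order in the IAO basis.

C5 and C7 are the atoms to watch, with N9 and C6 beside them. How far apart do they stand where the stretch of changing bonds opens? 1% into the stretch of the path in which the bonds change, the electronic energy at B3LYP-D3(BJ)/def2-SVP in the gas phase stands at 6.1 kcal/mol above the complex of the two partners; C5-C7 is 2.57 Å long (bond order 0.09), N9-C6 is 2.73 Å long (0.06).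

Where does the transition state lie on that stretch? The transition state lies at 19% of the stretch of the path in which the bonds change.

Is it early or late by its bond orders? Early or late is judged here by the bond orders: on average the two forming bonds have come 14% of their way at the transition state (early under 40%, late over 60%), which makes it early; the place on the way, in per cent of the stretch, is a second measure.

At the transition state the reacting atoms C5, N3, N9, C6 and C7 form a ring of five atoms. How high does that structure stand above the complex of the two partners? The computed climb comes out as a 7.8 kcal/mol barrier at B3LYP-D3(BJ)/def2-SVP in the gas phase, in electronic energy, above the complex of the two partners. Beside it stands a 10.0 kcal/mol barrier at ωB97M-V/def2-TZVP//B3LYP-D3(BJ)/def2-SVP in the gas phase, in electronic energy, above the complex of the two partners. The path has a single stage.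

The atoms to read next are again C5 with C7, and N9 with C6. What lengths do C5-C7 and N9-C6 have further on? 76% into the stretch of the path in which the bonds change, the electronic energy at B3LYP-D3(BJ)/def2-SVP in the gas phase stands at 53.4 kcal/mol below the complex of the two partners; C5-C7 is 1.55 Å long (bond order 1.10), N9-C6 is 1.79 Å long (0.86). At 76% of that stretch the path is not yet at its end: the energy there lies 50.5 kcal/mol above the minimum at the product end of the path. The calculation gives a -103.9 kcal/mol reaction energy at B3LYP-D3(BJ)/def2-SVP in the gas phase, in electronic energy, between the minima at the two ends of the path.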